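`C1CC1[N+:9](=[CH2:6])[O-:8].CC/[CH:1]=[CH:7]/C=O>>CC[C@H:1]1[CH2:6][N:9](C2CC2)[O:8][C@@H:7]1C=O`

`c1ccc([N+:9](=[CH2:6])[O-:8])cc1.CC/[CH:1]=[CH:7]/C=O>>CC[C@@H:1]1[CH2:6][N:9](c2ccccc2)[O:8][C@H:7]1C=O`

Taken from left to right as drawn, the one reaction is a 1,3-dipolar cycloaddition of a nitrone to an alkene and so is the other.

Both reactions start from the same alkene, which carries an ethyl group on C1 and a formyl group on C7. In both, the other molecule on the left-hand side is a nitrone with the same three-atom core: the methylene carbon C6, the nitrogen N9 with a formal positive charge, and the oxygen O8 with a formal negative charge. Each left-hand side holds two separate molecules, and each right-hand side holds one uncharged molecule. For both reactions, the right-hand side has two bonds that the left-hand side lacks: C6-C1 and O8-C7. C6-N9 and C1-C7 are double bonds on the left-hand side and single bonds on the right-hand side. The new bonds close a ring of five atoms, which runs N9, C6, C1, C7, O8. The one group that is changed stands on N9: the cyclopropyl member has a cyclopropyl group there, and the phenyl member has a phenyl group. On both sides of each reaction, this group is bonded directly to N9 through one of its own carbon atoms, so it sits on an atom whose bonds change and next to C6 and O8. On the left-hand side, C1 and C7 belong to a different molecule from the group. On the right-hand side, each of them is two bonds from N9.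

What is compared throughout is the reaction energy at B3LYP-D3(BJ)/def2-SVP in the gas phase; a difference of 1.0 kcal/mol or less is too close to call; above that, the lower reaction energy is the more negative or less positive one; a reaction energy is, for both members, the difference between the separate, relaxed molecules of the two sides, left-hand side subtracted from right-hand side; reactants and products keep the structures optimised at B3LYP-D3(BJ)/def2-SVP, where their harmonic frequencies are computed as well; each free energy is that of ideal gases at 1 atm and 298.15 K; two molecules end as one in both reactions: translation and rotation are given up for vibration, a loss of entropy that the free energy counts and the electronic energy does not.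

The cyclopropyl member's reaction energy in electronic energy amounts to -26.1 kcal/mol, the phenyl member's to -31.3 kcal/mol; the phenyl member's reaction energy is the lower of the two, by 5.2 kcal/mol.

For the reaction energy in free energy the calculation returns -9.5 kcal/mol for the cyclopropyl member and -14.4 kcal/mol for the phenyl member; the two differ by 4.9 kcal/mol, with the phenyl member the lower.

The difference, the phenyl member's reaction energy less the cyclopropyl member's, is itself a reaction energy: that of a formal exchange, the phenyl member's reaction run forwards and the cyclopropyl member's run backwards.

The cyclopropyl member's reaction energy shifts by +16.6 kcal/mol between electronic energy and free energy; the phenyl member's shifts by +16.9 kcal/mol; the difference between the two changes by 0.3 kcal/mol, from -5.2 kcal/mol to -4.9 kcal/mol.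

From 353 reactions of this class 286 pairs were formed and counted: one reaction energy shifts by 17.5 kcal/mol and a pair's difference by 0.5 kcal/mol (median sizes); in eight pairs out of ten the difference changes by 1.0 kcal/mol at most; for the 195 pairs that can be ranked in electronic energy, the ranking in free energy is the same in 174, reversed in none and too close to call in 21; this pair was itself counted.

In the case of one more pair from this class, carry the difference in electronic energy over unchanged; eight times out of ten the difference in free energy lies within 1.0 kcal/mol of that; the lower member stays the lower in 174 of 195 pairs that can be ranked; single reaction energies are shifted at least twice as much, 17.5 kcal/mol against 0.5 kcal/mol in the median; the accuracy of the harmonic treatment is not what these counts test.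

This pair: a change of 0.3 kcal/mol in the difference, within the 1.0 kcal/mol that covers eight pairs in ten; the phenyl member stays the lower member, in electronic energy and in free energy.

How often such an estimate holds was counted on some computed cases of the class; for further cases it may hold less often.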